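The groups on the reacting atoms can be read straight from `C[CH:4]=[N+:8]=[N-:5].C/[CH:9]=[CH:3]/C1CCC1>>C[C@@H:4]1[N:8]=[N:5][C@H:9](C)[C@H:3]1C1CCC1`. C4 carries a methyl group and one hydrogen, and it is double-bonded to N8, the central nitrogen, with N5 at the end of the chain. On the alkene side, C9 carries a methyl group and C3 carries a cyclobutyl ring, and each of the two also has one hydrogen. Two bonds form, C4-C3 and N5-C9. C4-N8 drops to a single bond, and C3-C9 drops to a single bond. The product is a five-membered ring of C4, N8, N5, C9 and C3, with methyl groups on C4 and C9 and the cyclobutyl ring on C3.

As drawn, from left to right, this step is a 1,3-dipolar cycloaddition of a diazo compound to an alkene.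

The saddle point of this step and the minima on both sides were optimised at B3LYP-D3(BJ)/def2-SVP in the gas phase. Every other level here is a single point on those optimised structures.

How high is the barrier to making this ring? How much energy does the step release? And how far do those two numbers differ from one level to the next?

What follows is electronic energy at B3LYP-D3(BJ)/def2-SVP in the gas phase, with each barrier counted from the separated molecules, wherever nothing else is named. The calculation gives the step an 11.7 kcal/mol barrier at B3LYP-D3(BJ)/def2-SVP in the gas phase, in electronic energy, above the separated molecules. The ring closure as a whole carries a -35.9 kcal/mol reaction energy at B3LYP-D3(BJ)/def2-SVP in the gas phase, in electronic energy, between the separate, relaxed molecules of the two sides.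

Now the other levels, one at a time. First comes a level that keeps the basis set. This single point returns a 20.5 kcal/mol barrier at B3LYP/def2-SVP//B3LYP-D3(BJ)/def2-SVP in the gas phase, in electronic energy, above the separated molecules. Beside it stands a -27.7 kcal/mol reaction energy at B3LYP/def2-SVP//B3LYP-D3(BJ)/def2-SVP in the gas phase, in electronic energy, between the separate, relaxed molecules of the two sides. With B3LYP-D3(BJ)/def2-SVP as the reference, B3LYP/def2-SVP//B3LYP-D3(BJ)/def2-SVP gives a barrier, counted from the separated molecules, that is 8.8 kcal/mol higher, in electronic energy in the gas phase.

Then comes a change of basis set alone. Here the calculation has a 10.4 kcal/mol barrier at B3LYP-D3(BJ)/6-31G(d)//B3LYP-D3(BJ)/def2-SVP in the gas phase, in electronic energy, above the separated molecules. The ring closure comes with a -39.4 kcal/mol reaction energy at B3LYP-D3(BJ)/6-31G(d)//B3LYP-D3(BJ)/def2-SVP in the gas phase, in electronic energy, between the separate, relaxed molecules of the two sides. With B3LYP-D3(BJ)/def2-SVP as the reference, B3LYP-D3(BJ)/6-31G(d)//B3LYP-D3(BJ)/def2-SVP gives a barrier, counted from the separated molecules, that is 1.3 kcal/mol lower, in electronic energy in the gas phase.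

The next level keeps the original basis set again. It yields an 11.2 kcal/mol barrier at PBE0-D3(BJ)/def2-SVP//B3LYP-D3(BJ)/def2-SVP in the gas phase, in electronic energy, above the separated molecules. Alongside that is a -44.0 kcal/mol reaction energy at PBE0-D3(BJ)/def2-SVP//B3LYP-D3(BJ)/def2-SVP in the gas phase, in electronic energy, between the separate, relaxed molecules of the two sides. With B3LYP-D3(BJ)/def2-SVP as the reference, PBE0-D3(BJ)/def2-SVP//B3LYP-D3(BJ)/def2-SVP moves the barrier, counted from the separated molecules, by no more than 0.5 kcal/mol, in electronic energy in the gas phase: the two values count as about the same.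

Its partner with the other basis set comes next. That single point returns a 13.1 kcal/mol barrier at PBE0-D3(BJ)/def2-TZVP//B3LYP-D3(BJ)/def2-SVP in the gas phase, in electronic energy, above the separated molecules. For the finished ring it has a -41.6 kcal/mol reaction energy at PBE0-D3(BJ)/def2-TZVP//B3LYP-D3(BJ)/def2-SVP in the gas phase, in electronic energy, between the separate, relaxed molecules of the two sides. With B3LYP-D3(BJ)/def2-SVP as the reference, PBE0-D3(BJ)/def2-TZVP//B3LYP-D3(BJ)/def2-SVP gives a barrier, counted from the separated molecules, that is 1.4 kcal/mol higher, in electronic energy in the gas phase.

Last comes the remaining level. The step here carries a 16.8 kcal/mol barrier at M06-2X/def2-TZVP//B3LYP-D3(BJ)/def2-SVP in the gas phase, in electronic energy, above the separated molecules. The finished ring comes with a -38.3 kcal/mol reaction energy at M06-2X/def2-TZVP//B3LYP-D3(BJ)/def2-SVP in the gas phase, in electronic energy, between the separate, relaxed molecules of the two sides. With B3LYP-D3(BJ)/def2-SVP as the reference, M06-2X/def2-TZVP//B3LYP-D3(BJ)/def2-SVP gives a barrier, counted from the separated molecules, that is 5.1 kcal/mol higher, in electronic energy in the gas phase.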